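Let's start at the board, with what you can read straight off the drawing: `O=C1CC[N+:1](=[CH2:7])[N-:2]1.O=C(C(F)(F)F)[CH:4]=[CH2:8]>>O=C1CC[N:1]2[CH2:7][C@H:4](C(=O)C(F)(F)F)[CH2:8][N:2]12`. Take the molecule on the left, a five-membered ring. N1 carries the positive charge and holds the methylene end C7 by a double bond. N2 carries the negative charge, and right next to it in the ring sits the carbonyl group. Now the other molecule. C4 bears the trifluoroacetyl group, and C8 is a bare methylene end, joined to C4 by the double bond.

The step drawn here, read from left to right, is a 1,3-dipolar cycloaddition of an azomethine imine to an alkene.

What has to change? Two bonds form, C7-C4 and N2-C8. C7-N1 drops to a single bond, and C4-C8 drops to a single bond. What you get on the right is two fused five-membered rings, with the trifluoroacetyl group still in place.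

Before we walk the path, two conventions. A word on the numbers: energies are given in electronic energy at B3LYP-D3(BJ)/def2-SVP in the gas phase and a barrier is counted from the complex of the two partners, unless something else is named. Charges are IAO charges and bond orders are Wiberg bond orders in the IAO basis.

Keep your eye on C7 and C4, and on N2 and C8, and in the calculation the point at 3% of the stretch of the path in which the bonds change has an electronic energy at B3LYP-D3(BJ)/def2-SVP in the gas phase of 1.2 kcal/mol above the complex of the two partners, with 2.94 Å for C7-C4 (bond order 0.04), 2.41 Å for N2-C8 (0.15).

Where does the transition state lie? 33% of the stretch of the path in which the bonds change lies before the transition state. How high is the barrier? The calculation gives a barrier of 5.0 kcal/mol at B3LYP-D3(BJ)/def2-SVP in the gas phase, in electronic energy, above the complex of the two partners. Beside it stands a barrier of 5.4 kcal/mol at ωB97M-V/def2-TZVP//B3LYP-D3(BJ)/def2-SVP in the gas phase, in electronic energy, above the complex of the two partners.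

The transition state has the endo shape: the trifluoroacetyl group on the alkene points to the side of the dipole's middle atom. It is also s-cis: the non-reacting carbonyl group on C4 has its oxygen on the same side of its bond to C4 as the double bond C4-C8.

Which of the two new bonds has come further at the transition state? N2-C8 is further along than C7-C4 at the transition state. How far have they come there on average? The two forming bonds have made 30% of their change in bond order at the transition state, on average: by that measure (under 40% early, over 60% late) it is early; where it lies on the way, in per cent of the stretch, is another measure.

And do the two new bonds change together or one after the other? Along the path C7-C4 lags behind N2-C8. In figures, N2-C8 reaches half of its change at 33% of the stretch of the path in which the bonds change, while C7-C4 reaches half of its change at 75% of that stretch. Along the path the bonds change in one stage.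

Look once more at C7 and C4, and at N2 and C8: on the computed path, the point at 97% of the stretch of the path in which the bonds change has an electronic energy at B3LYP-D3(BJ)/def2-SVP in the gas phase of 16.4 kcal/mol below the complex of the two partners, with 1.69 Å for C7-C4 (bond order 0.84), 1.48 Å for N2-C8 (0.96). The path goes on beyond the point at 97% of that stretch: the energy there is still 10.4 kcal/mol above the minimum at the product end of the path. Over the whole path the calculation finds a -26.8 kcal/mol reaction energy at B3LYP-D3(BJ)/def2-SVP in the gas phase, in electronic energy, between the minima at the two ends of the path.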